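`C1COC([CH2:5][OH:7])O1.C1CC1[N:8]=[CH2:6]>>C1COC([CH:5]=[O:7])O1.C1CC1[NH:8][CH3:6]`

`C1CC1[CH2:5][OH:7].C1CC1[N:8]=[CH2:6]>>C1CC1[CH:5]=[O:7].C1CC1[NH:8][CH3:6]`

The two reactions shown share their class: either one, taken from left to right as drawn, is an uncatalysed transfer of two hydrogens from an alcohol to an imine.

The two reactions differ in the group on C5: the 1,3-dioxolan-2-yl member carries there a five-membered ring with two oxygens, joined through the ring carbon between those oxygens, and the cyclopropyl member carries a three-membered carbon ring. On the left-hand side of each reaction stands a primary alcohol, in which C5 bears that group, the hydrogen H5 and the oxygen O7 with its hydrogen H7. Beside it stands the same imine in both members, with a methylene carbon C6 double-bonded to N8 and a cyclopropyl ring on N8. On the right-hand side stand an aldehyde and a secondary amine. That side has two bonds that the left-hand side lacks, H5-C6 and H7-N8, while H5-C5 and O7-H7 are gone. C5-O7 rises to a double bond, and C6-N8 drops to a single bond. The varied group is bonded directly to C5, an atom whose bonds change, on both sides of the reaction: to the alcohol carbon on the left-hand side and to the aldehyde carbon on the right-hand side. It stands in a separate molecule from C6 and N8 on both sides.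

One definition serves both members: right-hand side less left-hand side, taken between the separate, relaxed molecules of the two sides; what is compared throughout is the electronic reaction energy in the gas phase; the four numbers rest on the structures optimised at B3LYP-D3(BJ)/def2-SVP; which member has the lower, that is the more negative, reaction energy is said only for differences above 1.0 kcal/mol.

For the reaction energy at B3LYP/def2-SVP the calculation returns -0.6 kcal/mol for the 1,3-dioxolan-2-yl member and -11.1 kcal/mol for the cyclopropyl member: the cyclopropyl member is lower in reaction energy by 10.5 kcal/mol.

Taken at B3LYP-D3(BJ)/def2-SVP, the reaction energy is -0.6 kcal/mol in the 1,3-dioxolan-2-yl member's case and -11.4 kcal/mol in the cyclopropyl member's: a difference of 10.8 kcal/mol, and the cyclopropyl member lies lower.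

Run the cyclopropyl member's reaction forwards and the 1,3-dioxolan-2-yl member's backwards, on paper: the energy of that exchange is the cyclopropyl member's reaction energy less the 1,3-dioxolan-2-yl member's.

Putting B3LYP-D3(BJ)/def2-SVP in place of B3LYP/def2-SVP shifts the 1,3-dioxolan-2-yl member's reaction energy by 0.0 kcal/mol and the cyclopropyl member's by -0.3 kcal/mol; the difference was -10.5 kcal/mol and becomes -10.8 kcal/mol: a change of 0.3 kcal/mol.

For this class the count runs over 169 pairs, which draw on 157 reactions: the median sizes are 0.5 kcal/mol for the shift of a reaction energy and 0.2 kcal/mol for the change of a difference; in eight pairs out of ten the change stays at 0.6 kcal/mol or less; for the 117 pairs that can be ranked at B3LYP/def2-SVP, the ranking at B3LYP-D3(BJ)/def2-SVP is the same in 109, reversed in none and too close to call in 8; the pairs counted for the class include this pair.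

Looking ahead to the next pair of this class, carry the difference at B3LYP/def2-SVP over unchanged; eight times out of ten the difference at B3LYP-D3(BJ)/def2-SVP lies within 0.6 kcal/mol of that; the lower member stays the lower in 109 of 117 pairs that can be ranked; for a single reaction energy the median shift is 0.5 kcal/mol: at least twice a difference's 0.2 kcal/mol; the 0.6 kcal/mol reflects how the differences scatter, not how accurate either level is.

For this pair the rule is off by 0.3 kcal/mol, a miss within the 0.6 kcal/mol that covers eight pairs in ten; at B3LYP/def2-SVP as at B3LYP-D3(BJ)/def2-SVP, the lower reaction energy belongs to the cyclopropyl member.

How often such an estimate holds was counted on some computed cases of the class; for further cases it may hold less often.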